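`[NH:1]([c:3]1cnc2n(C)cc(C3CCN(CC3)C([C@@H]3COCC3)=O)c2c1C)[C:6]([c:4]1cc(cc[cH:7]1)C#N)=[O:5]`

C6 holds O5 and, through C4, the cyanophenyl ring. N1 holds H1 and C3, and C3 belongs to the pyridine ring of a fused pyrrolopyridine, beside the carbon with the methyl group.

`[NH:1]([c:3]1cnc2n(C)cc(C3CCN(CC3)C([C@@H]3COCC3)=O)c2c1C)[C:6]([c:4]1cc(cc[cH:7]1)C#N)=[O:5]`

The step is a rotation around the carbon-nitrogen bond in an N-aryl amide. Start and end share one drawing, with C6-N1 as the moving part. A neural network potential named OrbMol v2 yielded both energies and geometries. In the form it leaves C3 stands on the side of O5, and in the form it reaches H1 does.

The forecaster worked blind, with the structures, the kind of step and a remark on the starting form to go on, and no number. It took the start for the ordinary secondary amide and the end for the less favoured cis form, with the two rings on the same side of the C6-N1 axis. The methyl group beside C3 had already pushed the fused ring well out of the amide plane at the start, it reasoned, and that cost the form some nitrogen-to-ring conjugation and any contact between an ortho hydrogen and O5, leaving it less to gain from the usual preference. In the end form the electron-poor ring and the fairly rich one could sit roughly face to face and win back some attraction, but the gas phase offered no outside help and the carbonyl and N1-H1 dipoles lined up less well, so it still placed the end above the start. The barrier, it thought, came from breaking the donation of the nitrogen lone pair into the carbonyl, a costly step for simple secondary amides in the gas phase. Here the aryl on N1 competed for that lone pair and the benzoyl ring conjugated with C6, which weakened the amide resonance and made the saddle point somewhat easier to reach, with the cyano group offsetting this only slightly. At the saddle point it pictured the resonance gone, the nitrogen pyramidalized and C6-N1 stretched.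

The scale is gas-phase electronic energy, from the starting form. The calculation found a saddle point 15.8 kcal/mol above the start and a return barrier of 14.1 kcal/mol. The path was traced from one initial conformer. Counted from the start, the final form is 1.7 kcal/mol higher. Time to score the forecast. On the barrier the forecaster said 17.5 kcal/mol, which is 1.7 kcal/mol too high. On the end minus the start the forecaster offered 3.5 kcal/mol, which is 1.8 kcal/mol too high.

On to the geometry. In the form it leaves C6-N1 is 1.36 Å, at the transition state 1.45 Å, in the form it reaches 1.37 Å. The guess for the axis at the transition state, 1.44 Å, turned out 0.01 Å too short. The angle sum at N1 is 357° in the form it leaves, about 330° at the saddle and 359° in the form it reaches. At the transition state both groups on N1 lean toward O5, one on each face of the carbonyl plane. Just one of the two paths over the top was calculated. The torsion O5-C6-N1-H1 reads 63° at the saddle point, against about -165° in the form it leaves and about 0° in the form it reaches. The torsion O5-C6-N1-C3 goes from about -5° through -59° at the saddle to about 165°.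

Other parts of the molecule join in. A turn about C3-N1 comes with the motion. The group joined through C6-C4 turns as well. The twist about C6-C4 (zero when flat) moves from about 25° through about 0° at the saddle to about 40°. C6-C4 moves from 1.50 Å in the form it leaves to 1.49 Å in the transition structure and to 1.50 Å in the form it reaches. OrbMol v2 was built to copy ωB97M-V in def2-TZVPD.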